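Look at the step on the board: `COC(=O)[N-:1]/[N+:9](C)=[N:4]/C.C[CH:6]=[CH2:7]>>COC(=O)[N:1]1[N:9](C)[N:4](C)[CH2:7][C@@H:6]1C`. Which bonds have to be made, and which broken? Two new bonds form, N4-C7 and N1-C6. Nothing is broken outright. N4-N9 drops to a single bond, and C7-C6 drops to a single bond.

Now read the structures. Where do the groups stand? In `C/[N:4]=[N+:9](\C)[N-:1]C(=O)OC`, N1 carries the formal negative charge and the methoxycarbonyl group, N9 carries the formal positive charge and a methyl group, and N4 carries a methyl group of its own. In `[CH2:7]=[CH:6]C`, the methyl group stands on C6, and C7 is the methylene end. In the product `COC(=O)N1[C@@H](C)CN(C)N1C`, both formal charges are gone and a five-membered ring stands in their place.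

As drawn, from left to right, this step is a 1,3-dipolar cycloaddition of an azimine to an alkene. The transition state of this step has the exo shape.

You have one saddle point in front of you. How high is it? And if a colleague quotes you a different number for that same saddle point, what has changed?

A barrier needs a convention before it means anything. For this lecture, unless something else is named, an energy here is an electronic energy at ωB97M-V/def2-TZVP on geometries from B3LYP-D3(BJ)/def2-SVP in the gas phase, and a barrier is counted from the separated molecules. The saddle point of this step carries a barrier of 11.2 kcal/mol in electronic energy above the separated molecules at ωB97M-V/def2-TZVP//B3LYP-D3(BJ)/def2-SVP in the gas phase.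

Now keep every atom exactly where it is and change only the method that prices the energy. What happens to the number? Keeping the structures of the saddle point and of the minima on both sides as B3LYP-D3(BJ)/def2-SVP gave them, the barrier in electronic energy above the separated molecules in the gas phase is 4.2 kcal/mol at B3LYP-D3(BJ)/def2-SVP, 4.5 kcal/mol at B3LYP-D3(BJ)/6-31G(d), 11.5 kcal/mol at M06-2X/def2-TZVP, 7.2 kcal/mol at ωB97X-D/def2-SVP and 11.2 kcal/mol at ωB97M-V/def2-TZVP.

How does each one stand against the level that supplied the geometries? Go through them in turn. To begin with, in electronic energy in the gas phase, the change from B3LYP-D3(BJ)/def2-SVP to B3LYP-D3(BJ)/6-31G(d)//B3LYP-D3(BJ)/def2-SVP moves the barrier, counted from the separated molecules, by 0.3 kcal/mol, which counts as about the same. Next, in electronic energy in the gas phase, the change from B3LYP-D3(BJ)/def2-SVP to ωB97X-D/def2-SVP//B3LYP-D3(BJ)/def2-SVP raises the barrier, counted from the separated molecules, by 3.0 kcal/mol. And finally, in electronic energy in the gas phase, the change from B3LYP-D3(BJ)/def2-SVP to M06-2X/def2-TZVP//B3LYP-D3(BJ)/def2-SVP raises the barrier, counted from the separated molecules, by 7.3 kcal/mol.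

Where does the step lead, once the ring has closed? The step has a -32.7 kcal/mol reaction energy in electronic energy between the minima at the two ends of the path at B3LYP-D3(BJ)/def2-SVP in the gas phase. It shows a -36.0 kcal/mol reaction energy in electronic energy between the minima at the two ends of the path at ωB97M-V/def2-TZVP//B3LYP-D3(BJ)/def2-SVP in the gas phase.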